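Question: what happens to the bonds along the rearrangement `C[O:3][CH2:5][C:2]1(C)O[C:9]1(C)C>>C[O:3][C:9](C)(C)O[C:2](C)=[CH2:5]`, and how high is its barrier?

Answer: at the reactant end of the path stands `C[O:3][CH2:5][C:2]1(C)O[C:9]1(C)C`, with every bond as drawn. Its three-membered ring consists of C2, C9 and an unlabelled oxygen atom. C9 carries two methyl groups. C2 carries one methyl group and the methylene carbon C5, and C5 is joined to O3, the oxygen of the methoxy group. The drawing of the product, `C[O:3][C:9](C)(C)O[C:2](C)=[CH2:5]`, has O3 on C9: C9 there bears the methoxy group, its two methyl groups and the oxygen that was in the ring. That oxygen remains bonded to both C2 and C9, and it links the two in an open chain. C5 is a terminal methylene group on C2.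

Reading the two drawings against each other gives the list of changes. C9-O3 forms. C9-C2 breaks, which opens the three-membered ring. C5-O3 breaks. C2-C5 rises to a double bond. Two bonds break and one forms, all in the same step, and the methoxy group travels from C5 to C9. The reacting atoms C9, O3, C5 and C2 form a ring of four atoms at the transition state. The path runs in one stage.

Energies and bond orders need a convention. Energies are given in electronic energy at B3LYP-D3(BJ)/def2-SVP in the gas phase, unless something else is named, and a barrier is counted from the minimum at the reactant end of the path. Throughout, by bond order is meant the Wiberg bond order in the IAO basis, by charge the IAO charge.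

Where on the path does the transition state lie? The transition state comes at 53% of the stretch of the path in which the bonds change. How far have the three forming and breaking bonds come at that point? The three forming and breaking bonds have made 50% of their change in bond order at the transition state, on average: by that measure (under 40% early, over 60% late) it is central; where it lies on the way, in per cent of the stretch, is another measure. The calculation finds a barrier in electronic energy above the minimum at the reactant end of the path at B3LYP-D3(BJ)/def2-SVP in the gas phase that comes to 71.5 kcal/mol. Beside it stands a barrier in electronic energy above the minimum at the reactant end of the path at ωB97M-V/def2-TZVP//B3LYP-D3(BJ)/def2-SVP in the gas phase that comes to 79.1 kcal/mol.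

Now take C9-O3, C9-C2 and C5-O3 along the path. 51% into the stretch of the path in which the bonds change, the electronic energy at B3LYP-D3(BJ)/def2-SVP in the gas phase stands at 71.2 kcal/mol above the minimum at the reactant end of the path; C9-O3 is 2.25 Å long (bond order 0.23), C9-C2 is 2.19 Å long (0.24), C5-O3 is 1.67 Å long (0.64).

Do C9-C2 and the two carbon-oxygen bonds change together or one after the other? Along the path C9-C2 changes before C9-O3, and along the path C9-C2 changes before C5-O3.

Then look at O3, which stands on C5 in the reactant and on C9 in the product, and at C9-C2. 75% into the stretch of the path in which the bonds change, the electronic energy at B3LYP-D3(BJ)/def2-SVP in the gas phase stands at 53.4 kcal/mol above the minimum at the reactant end of the path; C9-O3 is 2.02 Å long (bond order 0.57), C9-C2 is 2.26 Å long (0.02), C5-O3 is 2.09 Å long (0.14).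

At 75% of that stretch the path is not yet at its end: the energy there lies 61.7 kcal/mol above the minimum at the product end of the path. The calculation gives a reaction energy in electronic energy between the minima at the two ends of the path at B3LYP-D3(BJ)/def2-SVP in the gas phase that comes to -8.3 kcal/mol.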